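`C=[C:5](C)[CH2:2][OH:7].NC[CH:1]=[O:9]`

How large is the gap between this step's barriers from two kinds of calculation, where does the step stand in its class, and what allowance does a next step of the class need? As drawn, a hydroxyl group sits on the methylene carbon C2, which is joined to the alkene carbon C5, and an aminomethyl group sits on the aldehyde carbon C1: `C=[C:5](C)[CH2:2][OH:7].NC[CH:1]=[O:9]>>[O:7]=[CH2:2].C=[C:5](C)[CH:1](CN)[OH:9]`. Sorted by what happens to the bonds, this step stands with steps that start from two molecules, from a public data set, recomputed alike, in which likewise a carbon-carbon bond forms, a hydrogen-oxygen bond forms, a carbon-carbon bond breaks, a hydrogen-oxygen bond breaks, a carbon-oxygen single bond becomes a double bond and a carbon-oxygen double bond becomes a single bond. In the steps of one class the same bonds change and the same ones share an atom; the members have at most 10 non-hydrogen atoms. One partner is methallyl alcohol: C5 bears a methyl group and a terminal methylene through its double bond, C2 bears two hydrogens, and O7 carries H7. The other partner is aminoacetaldehyde: C1 bears one hydrogen and is double-bonded to O9. H7 passes from O7 to O9: O7-H7 breaks and H7-O9 forms. C5 passes from C2 to C1: C2-C5 breaks and C5-C1 forms. C2-O7 rises to a double bond, and C1-O9 drops to a single bond. At the saddle point C5, C2, O7, H7, O9 and C1 form a ring of six atoms. The products are formaldehyde, made of C2 and O7, and an amino alcohol in which C1 now bears the isopropenyl group and a hydroxyl group of O9 and the former H7. Gas phase, electronic energies, barriers from the separated molecules; the geometries come from B3LYP-D3(BJ)/def2-SVP. Between B3LYP-D3(BJ)/def2-SVP and ωB97M-V/def2-TZVP this step's barrier moves by +9.1 kcal/mol: from 46.2 kcal/mol to 55.3 kcal/mol. That move has a median of +9.9 kcal/mol in its class (119 steps computed alike) and runs from +7.4 kcal/mol to +12.7 kcal/mol in eight of ten: this step lies inside that span. The barrier at ωB97M-V/def2-TZVP of a next step computed alike is estimated by its barrier at B3LYP-D3(BJ)/def2-SVP with the class's median added, give or take 2.8 kcal/mol: eight of ten or more of the counted steps lay inside. Two distances for this step: 9.1 kcal/mol between its barriers at B3LYP-D3(BJ)/def2-SVP and at ωB97M-V/def2-TZVP as they stand, 0.8 kcal/mol once the median is added (56.1 kcal/mol): the latter is within the allowance. This step belongs to the 119 steps counted.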